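Start with what the forecaster could see: two drawn reactants, the drawn product, the list of bonds that change, and the method to be used. What could it not see? Any length, any bond order, any energy from the calculation itself.

Look at the structures with me. Partner A is `C=C[N:9]=[N+:8]=[N-:6]`, which bears N6, N8 and N9, and partner B is `[CH2:4]=[CH:1]N(C)C`, which bears C1 and C4. Partner A carries a vinyl group on N9, and its chain of three nitrogen atoms ends at N6. Partner B carries a dimethylamino group on C1, and C4 is its methylene end. In the product, `C=C[N:9]1[N:8]=[N:6][CH2:4][C@@H:1]1N(C)C`, you find a ring of five atoms. N9-C1 forms and N6-C4 forms, so the ring closes through these two new bonds.

How did the forecaster reason from there? The forecaster thought that the dimethylamino group would push electron density toward C4. It reasoned that N6 should be the place where the nitrogen chain takes up electrons most readily. The forecaster concluded that N6-C4 should be the shorter of the two forming bonds at the saddle point, and that N9-C1 should still be clearly longer there. For the barrier, the forecaster argued that strong charge transfer between the partners should keep the climb from becoming high. It expected the cost of organising two molecules to keep that climb clearly above nothing, and it expected the same of the conjugation that the amine partner would give up. Averaging over both forming bonds, the forecaster judged that the transition state would be central.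

Now to the calculated saddle point, where the reacting atoms form a ring of five atoms. What does the geometry look like at the methylene end? The optimised structure has N6-C4 measuring 1.94 Å at the transition state. On that distance, the forecast of 2.05 Å for N6-C4 is 0.11 Å longer than the calculated value and counts as a hit. And the other side of the ring? There you meet N9-C1 measuring 2.44 Å. The forecast of 2.45 Å for N9-C1 is 0.01 Å longer than the calculated value and counts as a hit.

How far have the bonds come? A convention is needed before you can ask that: by bond order is meant the Wiberg bond order in the IAO basis, by charge the IAO charge, at B3LYP-D3(BJ)/def2-SVP. With it in place, N6-C4 has made 50% of its change in bond order at the transition state, while N9-C1 has made 19% of its change in bond order. In the calculation, on average the two forming bonds stand at 34% of their change in bond order. As to where the saddle point lies on the path, the blind forecast that the transition state would be central does not hold: the transition state is early.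

You may also ask where the electrons have gone. At this point partner B has given up 0.33 e of charge at the transition state.

That leaves the height of the climb. Another convention comes in: energies are given in free energy (low modes after Grimme, 1 atm) at ωB97X-D/def2-TZVP//B3LYP-D3(BJ)/def2-SVP in the gas phase, unless something else is named, and a barrier is counted from the complex of the two partners. Counted that way, the step has a barrier in free energy (low modes after Grimme, 1 atm) above the complex of the two partners at ωB97X-D/def2-TZVP//B3LYP-D3(BJ)/def2-SVP in the gas phase that comes to 21.4 kcal/mol. Turning to that height, the blind forecast of 17.0 kcal/mol for the barrier in free energy (low modes after Grimme, 1 atm) above the complex of the two partners at ωB97X-D/def2-TZVP//B3LYP-D3(BJ)/def2-SVP in the gas phase lies 4.4 kcal/mol under the calculated value.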